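`COc1ccc([N+:4]([BH3-:3])=[CH2:9])cc1>>COc1ccc([N:4]([BH2:3])[CH3:9])cc1`

`COC[N+:4]([BH3-:3])=[CH2:9]>>COC[N:4]([BH2:3])[CH3:9]`

The two reactions shown share their class: either one, taken from left to right as drawn, is a hydride shift from boron to carbon in the Lewis adduct of a borane and an imine.

One group on N4 is the single change between the two structures: the 4-methoxyphenyl member carries a 4-methoxyphenyl ring there, the methoxymethyl member a methoxymethyl chain. The left-hand side of each reaction is one molecule, an imine whose nitrogen N4 holds a borane through B3. N4 is doubly bonded to the methylene carbon C9, and B3 carries three hydrogens, H3 among them. N4 bears a formal plus charge and B3 a formal minus charge. The right-hand side is again one molecule, with no formal charges. Its boron carries two hydrogens, and C9 is a methyl carbon with three. For both members, the H3-C9 bond is new on the right, the B3-H3 bond is lost, and C9-N4 drops to a single bond. The changed group sits directly on N4, an atom whose bonds change, on both sides. In the 4-methoxyphenyl member, a ring carbon is attached to N4, and the methoxy oxygen stands on the ring carbon opposite it. In the methoxymethyl member, one carbon lies between N4 and the methoxy oxygen.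

Reaction energies are ranked with their signs, the more negative being the lower, and not ranked at 1.0 kcal/mol or less apart; both reaction energies are defined alike: the difference between the reactant and the product, each at its lowest located minimum, with the left-hand side subtracted; neither kind of energy has structures of its own: structures and harmonic frequencies are those of B3LYP-D3(BJ)/def2-SVP; the four reaction energies are computed at B3LYP-D3(BJ)/def2-SVP for the gas phase; free energy is meant at 298.15 K, with each molecule as an ideal gas at 1 atm.

In electronic energy, -30.4 kcal/mol is computed as the reaction energy of the 4-methoxyphenyl member, -31.5 kcal/mol as that of the methoxymethyl member; the difference comes to 1.1 kcal/mol, and the lower value belongs to the methoxymethyl member.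

The reaction energies in free energy are -28.4 kcal/mol (the 4-methoxyphenyl member) and -29.6 kcal/mol (the methoxymethyl member): the methoxymethyl member is lower in reaction energy by 1.2 kcal/mol.

Run the methoxymethyl member's reaction forwards and the 4-methoxyphenyl member's backwards, on paper: the energy of that exchange is the methoxymethyl member's reaction energy less the 4-methoxyphenyl member's.

On going from electronic energy to free energy the reaction energy of the 4-methoxyphenyl member shifts by +2.0 kcal/mol, the one of the methoxymethyl member by +1.9 kcal/mol; that takes the difference from -1.1 kcal/mol to -1.2 kcal/mol: a change of 0.1 kcal/mol.

From 95 reactions of this class 130 pairs were formed and counted: this change of the kind of energy shifts a reaction energy by 2.0 kcal/mol and the difference within a pair by 0.5 kcal/mol, median sizes; in eight pairs out of ten the difference changes by at most 1.1 kcal/mol; a lower member is named in electronic energy in 86 pairs; in free energy that member stays lower in 70, gives way in none, and the call is too close in 16; the pairs counted for the class include this pair.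

In the case of one more pair from this class, no correction is applied: the difference in electronic energy is taken over in free energy, and eight times out of ten that misses by 1.1 kcal/mol or less; the lower member stays the lower in 70 of 86 pairs that can be ranked; for a single reaction energy the median shift is 2.0 kcal/mol: at least twice a difference's 0.5 kcal/mol; what is measured is the change of the kind of energy, not the error of the harmonic treatment.

Held against that rule, this pair's difference changes by 0.1 kcal/mol, within the rule's 1.1 kcal/mol; and the methoxymethyl member keeps the lower reaction energy from electronic energy to free energy.

How often such an estimate holds was counted on some computed cases of the class; for further cases it may hold less often.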